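What do the drawn structures alone tell us? In `CO[C:3]([O:9][C@@H:2](C(F)F)[CH:8]=[CH2:1])=[CH2:6]` the oxygen O9 links two halves. On one side stands C3, which also bears a methoxy group and the methylene end C6. On the other side stands C2, which carries a difluoromethyl group and the vinyl unit made of C8 and C1. The product is `CO[C:3](=[O:9])[CH2:6][CH2:1]/[CH:8]=[CH:2]/C(F)F`. To get there, C6-C1 forms and O9-C2 breaks. C3-O9 rises to a double bond and C2-C8 rises to a double bond. C6-C3 drops to a single bond and C8-C1 drops to a single bond. The reacting atoms form a ring of six atoms at the saddle point, and its shape is a boat.

How high would one place the barrier from this alone? The forecaster reasoned that the methoxy group on C3 should help C6 attack C1. It expected the difluoromethyl group on C2 to make the climb somewhat harder than an alkyl group would. The forecaster thought that a boat should cost extra energy against a chair. For the reaction energy, the forecaster argued that trading the ketene acetal for an ester should release much energy, and it expected the trans alkene to add to that.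

Before any energy, what has to be fixed is the convention: barriers are counted from the reactant at its lowest located minimum; unless something else is named they are given in electronic energy, in the gas phase, at ωB97M-V/def2-TZVP//B3LYP-D3(BJ)/def2-SVP. The saddle point then stands at a barrier of 25.9 kcal/mol in electronic energy above the reactant at its lowest located minimum at ωB97M-V/def2-TZVP//B3LYP-D3(BJ)/def2-SVP in the gas phase. Set against this number, the blind forecast of 32.0 kcal/mol for the barrier in electronic energy above the reactant at its lowest located minimum at ωB97M-V/def2-TZVP//B3LYP-D3(BJ)/def2-SVP in the gas phase was 6.1 kcal/mol too high. What of the two sides of the step? The blind forecast of -27.0 kcal/mol for the reaction energy in electronic energy between the separate, relaxed molecules of the two sides at ωB97M-V/def2-TZVP//B3LYP-D3(BJ)/def2-SVP in the gas phase was 10.2 kcal/mol too high.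

How does the same saddle point look through other levels? Here on the geometries optimised at B3LYP-D3(BJ)/def2-SVP, the saddle point's and those of the minima on both sides, the barrier in electronic energy above the reactant at its lowest located minimum in the gas phase comes to 19.6 kcal/mol at B3LYP-D3(BJ)/def2-SVP, 20.0 kcal/mol at B3LYP/6-31G(d), 18.8 kcal/mol at B3LYP-D3(BJ)/def2-TZVP, 26.4 kcal/mol at M06-2X/6-311+G(d,p) and 25.9 kcal/mol at ωB97M-V/def2-TZVP. What does each change amount to? To begin, going from B3LYP-D3(BJ)/def2-SVP to B3LYP-D3(BJ)/def2-TZVP//B3LYP-D3(BJ)/def2-SVP, in electronic energy in the gas phase, moves the barrier, counted from the reactant at its lowest located minimum, by 0.8 kcal/mol, which counts as about the same. Next, going from B3LYP-D3(BJ)/def2-SVP to B3LYP/6-31G(d)//B3LYP-D3(BJ)/def2-SVP, in electronic energy in the gas phase, moves the barrier, counted from the reactant at its lowest located minimum, by 0.4 kcal/mol, which counts as about the same. Finally, going from B3LYP-D3(BJ)/def2-SVP to M06-2X/6-311+G(d,p)//B3LYP-D3(BJ)/def2-SVP, in electronic energy in the gas phase, raises the barrier, counted from the reactant at its lowest located minimum, by 6.7 kcal/mol.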